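The question is how the step `Fc1ccc([C:4]2=[C:9](C(F)(F)F)[C@H:1]3CC[C@@H:8]2[C:3]3=[O:2])cc1>>[O+:2]#[C-:3].Fc1ccc([C:4]2=[CH:8]CC[CH:1]=[C:9]2C(F)(F)F)cc1` runs along its path and how high its barrier stands.

Start with what sits on the reacting atoms. The carbonyl carbon C3 carries O2 and is bonded to the two ring carbons C1 and C8, each of which bears one hydrogen. C8 is bonded to C4, and C4 bears the para-fluorophenyl group. C1 is bonded to C9, and C9 bears the trifluoromethyl group. C4 and C9 are joined by a double bond, and two methylene groups link C1 to C8 on the other side.

Comparing the two sides of the drawing gives the changes. C8-C3 and C1-C3 both break, so two bonds are lost and C3 leaves with O2. C8-C4 rises to a double bond, C9-C1 rises to a double bond, and C4-C9 drops to a single bond. C3-O2 is drawn as a triple bond in the small product. On the product side the para-fluorophenyl group is still on C4 and the trifluoromethyl group is still on C9, while C8 and C1 each still carry one hydrogen.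

The step drawn here, read from left to right, is a cheletropic loss of carbon monoxide from a cyclic ketone to a diene.

From the structures alone, one would ask three things: how high the barrier should be, whether the two breaking bonds should part in sequence, and where on the path the top should lie. The forecaster reasoned that the very stable diatomic product would keep the barrier from being high. It reasoned that conjugation of the aryl group with the growing diene would lower it a little further. The two breaking bonds were not expected to be equivalent. If C1-C3 lengthened first, the forecaster reasoned that positive or radical character would develop at C1 and spread over C9 and C4. That array would put the para-fluorophenyl group on a terminus, where it should stabilize best, and the trifluoromethyl group on the central atom C9, where it should hurt least. If C8-C3 lengthened first, the array would run through C4 with the trifluoromethyl group on the terminus C9, and that should be worse. The forecaster concluded that C1-C3 should run ahead of C8-C3. The forecaster expected both bonds to be stretched at one saddle, with a single stage and no intermediate. It reasoned that both bonds would have to stretch before the new pi bonds could form, so the transition state should be central, around the midpoint of the path.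

Now the calculation takes over. What follows is electronic energy at B3LYP-D3(BJ)/def2-SVP in the gas phase wherever nothing else is named, with each barrier counted from the minimum at the reactant end of the path. In the same way, by bond order is meant the Wiberg bond order in the IAO basis.

On the climb, the two bonds to C3 are the ones to look at. 26% into the stretch of the path in which the bonds change, the electronic energy at B3LYP-D3(BJ)/def2-SVP in the gas phase stands at 26.9 kcal/mol above the minimum at the reactant end of the path; C8-C3 is 1.84 Å long (bond order 0.69), C1-C3 is 1.88 Å long (0.66).

Where is the top of the path? The transition state comes at 49% of the stretch of the path in which the bonds change. And how high is it? The calculation gives a barrier in electronic energy above the minimum at the reactant end of the path at B3LYP-D3(BJ)/def2-SVP in the gas phase that comes to 35.6 kcal/mol. Beside it stands a barrier in electronic energy above the minimum at the reactant end of the path at ωB97M-V/def2-TZVP//B3LYP-D3(BJ)/def2-SVP in the gas phase that comes to 38.1 kcal/mol. The blind forecast of 30.0 kcal/mol for the barrier in electronic energy above the minimum at the reactant end of the path at B3LYP-D3(BJ)/def2-SVP in the gas phase lies 5.6 kcal/mol under the calculated value.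

As to where on the path the saddle lies, the blind forecast that the transition state would be central holds: judged by how far the bond changes have come, the transition state is central. The forecast that the path would run in one stage holds: the path has a single stage.

Do the two bonds to C3 part in sequence? C1-C3 is half changed at 44% of the stretch of the path in which the bonds change, and C8-C3 is half changed at 45% of that stretch. At the transition state, C1-C3 and C8-C3 are about equally far along. On the sequence of the two bonds, the blind forecast that C1-C3 would change before C8-C3 along the path does not hold: along the path C1-C3 and C8-C3 change together.

Beyond the saddle, the same two bonds to C3 are again what to inspect. 76% into the stretch of the path in which the bonds change, the electronic energy at B3LYP-D3(BJ)/def2-SVP in the gas phase stands at 28.5 kcal/mol above the minimum at the reactant end of the path; C8-C3 is 2.38 Å long (bond order 0.14), C1-C3 is 2.40 Å long (0.13).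

The point at 76% of that stretch is not the path's end: its energy stands 19.9 kcal/mol above the minimum at the product end of the path. The step comes with a reaction energy of 8.6 kcal/mol in electronic energy between the minima at the two ends of the path at B3LYP-D3(BJ)/def2-SVP in the gas phase.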